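I start from the step as drawn: `CO[C:1](=[CH2:7])[O:4][CH2:3]/[CH:6]=[CH:2]/c1cccc([N+](=O)[O-])c1>>CO[C:1]([CH2:7][C@@H:2](c1cccc([N+](=O)[O-])c1)[CH:6]=[CH2:3])=[O:4]`. The forecaster thought first of one pericyclic array of six atoms. I check that array against the drawing. C1 carries a methoxy group and O4, and a double bond joins it to the methylene end C7. O4 is joined to C3, and C3 is joined to C6. C6 has a double bond to C2, and C2 carries the ring with its nitro group at the meta position. So C7, C1, O4, C3, C6 and C2 make a chain of six atoms.

Now I walk along that chain. C7-C2 forms. O4-C3 breaks. C1-O4 rises to a double bond, and C3-C6 rises to a double bond. C7-C1 drops to a single bond, and C6-C2 drops to a single bond. On the right of the arrow, C1 is the carbon of a methyl ester. C7 is a methylene link between C1 and C2. C2 carries the ring and C6. C3 is the methylene end of a new double bond. That is all the drawing gives me.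

The step drawn here, read from left to right, is a Claisen-type [3,3]-sigmatropic rearrangement of an allyl vinyl or allyl aryl ether, sulfide or amine.

Next I retrace the forecaster's reasoning. The forecaster expected a concerted step. It reasoned that the developing carbonyl at C1 would assist the cleavage of O4-C3. It reasoned that the allylic fragment could delocalize partial charge over C3 and C2. The forecaster argued that the methoxy group on C1 should lower the barrier. It reasoned that strong carbonyl formation would drive the step. The forecaster thought that the meta-nitrophenyl group should slightly raise the barrier. It reasoned that this group would disfavor cationic character at C2. It argued that the new bond should cost something because C2 would lose conjugation with the ring. The forecaster concluded that the barrier would sit at one definite height. It pictured a central transition state. It expected one definite length for C7-C2 at that point and one for O4-C3.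

I open the calculation now, and I start with the height of the climb. I fix the ground rules for every energy: unless the sentence names something else, read every energy as electronic energy at ωB97X-D/def2-TZVP on geometries from B3LYP-D3(BJ)/def2-SVP in the gas phase and every barrier as measured from the reactant at its lowest located minimum. Several levels speak to this climb, and I go through them in turn. On the geometries optimised at B3LYP-D3(BJ)/def2-SVP, the saddle point's and those of the minima on both sides, the barrier in electronic energy above the reactant at its lowest located minimum in the gas phase comes to 20.0 kcal/mol at B3LYP-D3(BJ)/def2-SVP, 17.9 kcal/mol at B3LYP-D3(BJ)/6-31G(d), 23.3 kcal/mol at PBE0-D3(BJ)/def2-SVP, 24.0 kcal/mol at ωB97X-D/6-311+G(d,p) and 25.3 kcal/mol at ωB97X-D/def2-TZVP. The blind forecast of 25.0 kcal/mol for the barrier in electronic energy above the reactant at its lowest located minimum at ωB97X-D/def2-TZVP//B3LYP-D3(BJ)/def2-SVP in the gas phase came out 0.3 kcal/mol too low, which counts as a hit.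

I move on to the far end of the path. The whole step comes to a reaction energy of -33.4 kcal/mol between the reactant and the product, each at its lowest located minimum, in electronic energy at ωB97X-D/def2-TZVP//B3LYP-D3(BJ)/def2-SVP in the gas phase.

Does the surrounding medium move the climb? I check two cases. At B3LYP-D3(BJ)/def2-SVP, in electronic energy, the SMD (solvation model based on density) continuum model of toluene in place of the gas phase moves the barrier, counted from the reactant at its lowest located minimum, by 0.1 kcal/mol: the two values count as about the same. At B3LYP-D3(BJ)/def2-SVP, in electronic energy, the SMD (solvation model based on density) continuum model of acetonitrile in place of the gas phase moves the barrier, counted from the reactant at its lowest located minimum, by 0.2 kcal/mol: the two values count as about the same.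

Now I go to the saddle point itself. It carries a single imaginary frequency of 414i cm-1. The six reacting atoms form a ring there, and the ring is a chair.

I begin with the bond that forms. The product has C7-C2 measuring 1.55 Å at the product end of the path. The saddle point has C7-C2 measuring 2.50 Å at the transition state. The forecast of 2.22 Å for C7-C2 came out 0.28 Å too short.

I turn to the bond that breaks. The reactant has O4-C3 measuring 1.44 Å at the reactant end of the path. The saddle point has O4-C3 measuring 1.90 Å at the transition state. The forecast of 1.98 Å for O4-C3 came out 0.08 Å too long, which counts as a hit.

Lengths tell me where the atoms stand. I want the electrons too, and I fix two words for them: by bond order is meant the Wiberg bond order in the IAO basis, by charge the IAO charge, at B3LYP-D3(BJ)/def2-SVP. The saddle point has C7-C2 with a bond order of 0.23 at the transition state and O4-C3 with a bond order of 0.45. The ring also holds C1-O4 with a bond order of 1.33 and C3-C6 with a bond order of 1.36. It holds as well C7-C1 with a bond order of 1.48 and C6-C2 with a bond order of 1.52.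

Now I put each of the two main bonds on its own scale, from one end of the path to the other. C7-C2 has made 24% of its change in bond order. O4-C3 has made 51% of its change in bond order. The calculation also assigns the saddle point a synchronicity of 0.64 at the transition state.

What does the motion across the top look like? C7-C2 makes up 32% of the stretching of the two forming and breaking bonds in the imaginary mode, and O4-C3 makes up 68% of the stretching of the two forming and breaking bonds in the imaginary mode.

And the course of the whole path? Here the path has a single stage, and along the path C7-C2 lags behind O4-C3.

One question remains, and I answer it in one stroke: where does the saddle point stand between the two ends? The two forming and breaking bonds have made 37% of their change in bond order on average at the transition state. The blind forecast that the transition state would be central does not hold: the transition state is early.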